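Start with what you can read off the two molecules as drawn, the groups on and next to the atoms that react: `CC(=O)ON[CH:5]=O.O=[C:9]=[NH:2]>>CC(=O)ON[C:5](=O)[C:9](=O)[NH2:2]`. A carbon-carbon bond forms, a hydrogen-nitrogen bond forms, a carbon-hydrogen bond breaks and a carbon-nitrogen double bond becomes a single bond: this step and the other members of its class, steps that start from two molecules, taken from a public data set and computed anew, share this pattern of bonds. For the class it counts which bonds change and which of them share an atom, nothing else in the molecules; no member has more than 10 non-hydrogen atoms.

What is the molecule on the left? It is a formamide whose nitrogen carries an acetoxy group: C5 is a formyl carbon, bearing H5, a doubly bonded oxygen and that nitrogen. The nitrogen has one hydrogen of its own and is joined through an oxygen to an acetyl group. And the partner? It is isocyanic acid: C9 stands in the middle, with a double bond to oxygen and a double bond to N2, and N2 carries one hydrogen. Look at the two carbons side by side. Both C5 and C9 carry a doubly bonded oxygen and a nitrogen, and neither carries a carbon substituent as drawn.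

Which atoms link the two molecules? C5-C9 forms. What happens to H5? C5-H5 breaks and N2-H5 forms, and C9-N2 drops to a single bond in the same step. At the saddle point the reacting atoms form a ring of four atoms, which runs C5, C9, N2, H5.

What is new in the product? C5 now bears C9 where H5 stood, and N2 carries two hydrogens, the end of a primary amide on C9.

Both barriers count from the separated molecules, at B3LYP-D3(BJ)/def2-SVP in the gas phase, with geometries and harmonic frequencies of that level; in this class two molecules meet at the saddle point. The energy that vibrations keep at absolute zero, the zero-point energy, differs between starting point and saddle point: that difference is added to the electronic barrier. With zero-point energy the barrier of this step reads 62.0 kcal/mol, in electronic energy 63.7 kcal/mol: they differ by the correction, -1.7 kcal/mol. Over 75 counted steps of the class: a median correction of -1.8 kcal/mol, -2.5 kcal/mol to -0.5 kcal/mol for four in five; this step's correction lies inside that range. With only the electronic barrier of a further step in hand: take off 1.8 kcal/mol, keep 1.3 kcal/mol as margin; at least four of five counted steps lay inside. The rule's answer for this step is 61.9 kcal/mol, the calculated barrier 62.0 kcal/mol; they part by 0.1 kcal/mol: inside the margin.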